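A trifluoromethyl group sits on one reacting carbon, a dimethylamino group on the other, and a methyl group on one reacting nitrogen: `C[N-:1][N+:7]#[C:5]C(F)(F)F.CN(C)[C:6]#[N:2]>>CN(C)[c:6]1[n:1](C)[n:7][c:5](C(F)(F)F)[n:2]1`.

The step drawn here, read from left to right, is a 1,3-dipolar cycloaddition of a nitrile imine to a nitrile.

The left-hand molecule, `C[N-:1][N+:7]#[C:5]C(F)(F)F`, brings a row of three reacting atoms: C5, N7 and N1. N1 carries the methyl group and the formal negative charge. N7 carries the formal positive charge; it is joined to N1 by a single bond and to C5 by a triple bond. C5 carries the trifluoromethyl group, attached through that group's carbon. The other molecule, `CN(C)[C:6]#[N:2]`, brings two reacting atoms, C6 and N2, joined by a triple bond. C6 carries the dimethylamino group, attached through that group's nitrogen, and N2 is the end of the molecule, bonded to C6 alone.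

Each end of the row meets one end of the triple bond: C5 pairs with N2, and N1 pairs with C6. Two bonds form, C5-N2 and N1-C6. In the product drawn with alternating bonds, the triple bond C5-N7 drops to a double bond, and the triple bond N2-C6 drops to a double bond as well. The two formal charges are gone.

What is new in the product, `CN(C)[c:6]1[n:2][c:5](C(F)(F)F)[n:7][n:1]1C`, is a five-membered ring of three nitrogens and two carbons. In that ring N1 bears the methyl group, C5 the trifluoromethyl group and C6 the dimethylamino group, while N7 and N2 bear no substituent.

Geometries from B3LYP-D3(BJ)/def2-SVP; on them electronic energies in the gas phase, barriers from the separated molecules. The barrier of this step: 2.4 kcal/mol at B3LYP-D3(BJ)/def2-SVP; 7.2 kcal/mol at ωB97M-V/def2-TZVP; the move, +4.8 kcal/mol. Of its class 32 steps are computed alike: for them that move has a median of +3.8 kcal/mol, and eight of ten lie between +2.6 kcal/mol and +4.9 kcal/mol: this step lies inside that span. Add the class's median to a barrier at B3LYP-D3(BJ)/def2-SVP: in eight of ten or more of these steps the sum lay within 1.2 kcal/mol of the barrier at ωB97M-V/def2-TZVP; on a next step of the class allow for as much. For this step too the sum came within the allowance: 6.2 kcal/mol, 1.0 kcal/mol from its barrier at ωB97M-V/def2-TZVP; taken as it is, the barrier at B3LYP-D3(BJ)/def2-SVP misses that at ωB97M-V/def2-TZVP by 4.8 kcal/mol; this step is itself among the 32 steps counted.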